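What happens at the reacting atoms of this small fused alcohol, and what barrier does the step carry?

Start from the drawing of the step, and from the groups on and next to its reacting atoms: `O[C@@H]1[C@@H]2[O:9][CH2:6][C@H:3]12>>O[C@@H]1[C@H]([O+:9]=[CH-:6])[CH2:3]1`. By its class are meant the steps of two public data sets, computed anew, that share its pattern of bonds formed, broken and changed in order between the same elements.

The reactant has five ring atoms in two fused rings. A three-membered carbon ring is made up of C3, the carbon that carries O9, and a third carbon that carries the hydroxyl group. A four-membered ring runs from C3 through C6 and O9 to the carbon that carries O9, and it closes along the bond shared with the three-membered ring. C3 bears one hydrogen and is bonded to C6 and to both other carbons of the three-membered ring. C6 is a methylene carbon: it bears two hydrogens, H6 among them, and is bonded to C3 and O9. O9 is an ether oxygen between C6 and the fusion carbon. The hydroxyl group stands on none of the reacting atoms; its carbon is bonded directly to C3.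

In this step H6 passes from C6 to C3: C3-H6 forms and C6-H6 breaks. C3-C6 breaks in the same step, and this opens the four-membered ring. C6-O9 rises to a double bond. At the saddle point C3, C6 and H6 form a three-membered ring, and C6-O9 lies outside it.

The product still has the three-membered carbon ring with its hydroxyl group. New in it are a methylene group at C3 and a double bond between O9 and C6, with a formal positive charge on O9 and a formal negative charge on C6, which now bears one hydrogen.

Barriers from the minimum at the reactant end of the path, in electronic energy, in the gas phase, on geometries optimised at B3LYP-D3(BJ)/def2-SVP. The barrier of this step: 85.3 kcal/mol at B3LYP/def2-SVP; 85.1 kcal/mol at B3LYP-D3(BJ)/def2-SVP; the move, -0.2 kcal/mol. Its class, 223 steps computed alike, has a median of -0.3 kcal/mol for that change, with eight of ten from -0.6 kcal/mol to +0.2 kcal/mol: this step lies inside that span. Between B3LYP/def2-SVP and B3LYP-D3(BJ)/def2-SVP the class's median move is small, -0.3 kcal/mol: on a next step of this class computed alike it is the allowance that counts: 0.5 kcal/mol around the barrier at B3LYP/def2-SVP with the median added, as in eight of ten or more of these steps. This step's own sum, 85.0 kcal/mol, misses its barrier at B3LYP-D3(BJ)/def2-SVP by 0.1 kcal/mol: within the allowance; taken as it is, the barrier at B3LYP/def2-SVP misses that at B3LYP-D3(BJ)/def2-SVP by 0.2 kcal/mol; this step is one of the 223 steps counted.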